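What does the drawing fix before any energy is known? `C[C:8]1(C)[CH2:5][N:4](c2ccccc2F)[C:7]1=O>>C[C:8](C)=[CH2:5].O=[C:7]=[N:4]c1ccccc1F`. The reactant `C[C:8]1(C)[CH2:5][N:4](c2ccccc2F)[C:7]1=O` has a four-membered ring. C8 carries two methyl groups, C5 is a methylene carbon, N4 carries a phenyl ring with fluorine ortho to the attachment point, and C7 is a carbonyl carbon. C8-C7 must break, and C5-N4 must break. C8-C5 rises to a double bond, and N4-C7 rises to a double bond. As drawn, from left to right, this step is a [2+2] cycloreversion of a beta-lactam to an alkene and an isocyanate.

How high is the saddle point between these two ends? Before that can be answered, a sceptic has to ask what "high" refers to: which kind of energy, counted from which zero, and with which method? Here is the convention: the level is ωB97M-V/def2-TZVP//B3LYP-D3(BJ)/def2-SVP in the gas phase, the energies are given in electronic energy and a barrier is counted from the reactant at its lowest located minimum, unless something else is named. On that footing, the step faces a barrier of 59.2 kcal/mol in electronic energy above the reactant at its lowest located minimum at ωB97M-V/def2-TZVP//B3LYP-D3(BJ)/def2-SVP in the gas phase.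

Is the bare electronic figure the whole account? Vibration is missing from it, so zero-point energy is the first thing to ask about. The calculation then has a barrier of 56.0 kcal/mol in electronic energy with zero-point energy above the reactant at its lowest located minimum at ωB97M-V/def2-TZVP//B3LYP-D3(BJ)/def2-SVP in the gas phase. The next quantity is the heat taken up in passing from reactant to saddle point at constant pressure. For this step, the enthalpy entry is a barrier of 56.4 kcal/mol in enthalpy above the reactant at its lowest located minimum at ωB97M-V/def2-TZVP//B3LYP-D3(BJ)/def2-SVP in the gas phase. What of free energy? The harmonic treatment brings a barrier of 54.5 kcal/mol in free energy (harmonic, 1 atm) above the reactant at its lowest located minimum at ωB97M-V/def2-TZVP//B3LYP-D3(BJ)/def2-SVP in the gas phase. Does the handling of the low modes matter? Treated after Grimme, they give a barrier of 55.3 kcal/mol in free energy (low modes after Grimme, 1 atm) above the reactant at its lowest located minimum at ωB97M-V/def2-TZVP//B3LYP-D3(BJ)/def2-SVP in the gas phase. And the standard state? The harmonic treatment now gives a barrier of 54.5 kcal/mol in free energy (harmonic, 1 M) above the reactant at its lowest located minimum at ωB97M-V/def2-TZVP//B3LYP-D3(BJ)/def2-SVP in the gas phase. With the low modes after Grimme, the entry is a barrier of 55.3 kcal/mol in free energy (low modes after Grimme, 1 M) above the reactant at its lowest located minimum at ωB97M-V/def2-TZVP//B3LYP-D3(BJ)/def2-SVP in the gas phase.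

What happens if the structures stay put and only the method for the energy is exchanged? One set of structures, the saddle point and the minima on both sides as optimised at B3LYP-D3(BJ)/def2-SVP, gives a barrier in electronic energy above the reactant at its lowest located minimum in the gas phase of 57.1 kcal/mol at B3LYP-D3(BJ)/def2-SVP, 61.6 kcal/mol at M06-2X/6-31G(d), 59.0 kcal/mol at M06-2X/def2-TZVP and 59.2 kcal/mol at ωB97M-V/def2-TZVP. How large is each shift against the level that supplied the geometries? With B3LYP-D3(BJ)/def2-SVP as the reference, M06-2X/6-31G(d)//B3LYP-D3(BJ)/def2-SVP gives a barrier, counted from the reactant at its lowest located minimum, that is 4.5 kcal/mol higher, in electronic energy in the gas phase. In the second pairing, with B3LYP-D3(BJ)/def2-SVP as the reference, M06-2X/def2-TZVP//B3LYP-D3(BJ)/def2-SVP gives a barrier, counted from the reactant at its lowest located minimum, that is 1.9 kcal/mol higher, in electronic energy in the gas phase.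

Does a surrounding medium move the figure? For the first model of acetonitrile, the barrier, counted from the reactant at its lowest located minimum, moves by 0.3 kcal/mol on the way from the gas phase into a conductor-like polarizable continuum model of acetonitrile, at B3LYP-D3(BJ)/def2-SVP, in electronic energy: the two values count as about the same. For the second, the barrier, counted from the reactant at its lowest located minimum, moves by 0.1 kcal/mol on the way from the gas phase into the SMD (solvation model based on density) continuum model of acetonitrile, at B3LYP-D3(BJ)/def2-SVP, in electronic energy: the two values count as about the same. Toluene gets the same test, and the barrier, counted from the reactant at its lowest located minimum, moves by 0.2 kcal/mol on the way from the gas phase into a conductor-like polarizable continuum model of toluene, at B3LYP-D3(BJ)/def2-SVP, in electronic energy: the two values count as about the same. The last model remains, and the barrier, counted from the reactant at its lowest located minimum, moves by 0.4 kcal/mol on the way from the gas phase into the SMD (solvation model based on density) continuum model of toluene, at B3LYP-D3(BJ)/def2-SVP, in electronic energy: the two values count as about the same.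

Where does the step lead? It has a reaction energy of 15.4 kcal/mol in electronic energy between the minima at the two ends of the path at ωB97M-V/def2-TZVP//B3LYP-D3(BJ)/def2-SVP in the gas phase. It also shows a reaction energy of 13.6 kcal/mol in electronic energy between the minima at the two ends of the path at B3LYP-D3(BJ)/def2-SVP in the gas phase.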